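How high is the barrier for this ring to move? The answer starts with the drawing: `COc1ccc2o[c:2]([N:3]3[CH2:1][CH2:7][N:9]([CH2:6]C)[CH2:4][CH2:5]3)[cH:8]c(=O)c2c1`. The origin of coordinates and energies is a neural network potential named OrbMol v2. Read the left side first. A benzene ring carrying a methoxy group is fused to an oxygen-containing ring, and that second ring holds a ketone. Its carbon C2 is bonded to the oxygen of that ring and to C8, and C8 leads on to the ketone carbon. C2 also carries N3, and N3 belongs to the saturated ring on the right. Follow that ring around: from N3 through C1 and C7 to N9, then back through C4 and C5 to N3. N9 carries an ethyl group, attached through C6. No bond forms or breaks along the path, and start and end are drawn alike. What happens here is a piperazine ring passing out of its chair. The drawing leaves several questions open. Where does the ethyl group stand at the start? What shape waits at the end of the step? How deep does the ring pucker on the way? What happens at N9, and how does N3 sit against C2? Take them in turn. The chair is the one in which C6 on N9 is axial. The path starts from this chair, which need not be the lower one. The two minima are a chair and a twist-boat. The step stops short of the inverted chair, which was not calculated. Now follow the ring along the path. At the saddle point the ring's puckering amplitude comes to 0.60 Å; it is 0.53 Å in the chair and 0.73 Å in the twist-boat. At the transition state the total of the bond angles around N9 comes to 336°; it is about 335° in the chair and about 335° in the twist-boat. At the saddle point the departure from flat about N3-C2 comes to about 5°. That leaves the energies. Gas-phase electronic energy is meant, measured from the first minimum. The climb from the chair reaches a saddle point 5.2 kcal/mol above the start. A single initial conformer stands behind the barrier. The second minimum sits 3.4 kcal/mol above the first. The twist-boat then faces a barrier of 1.8 kcal/mol for the way back. The potential was fitted to ωB97M-V in def2-TZVPD.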